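Start with the drawing, and read the atoms with me. Here is the methylthio member: `CS/[CH:9]=[CH:8]/[CH:2]=[CH2:4].CCC[CH:6]=[O:7]>>CCC[C@H:6]1[C@@H:9](SC)[CH:8]=[CH:2][CH2:4][O:7]1`. What sits on the reacting atoms? C9 carries the methylthio group through its sulfur, and C4 is a bare methylene carbon, with C8 and C2 lying between them in the diene. On the aldehyde `CCC[CH:6]=[O:7]`, C6 carries the propyl chain and one hydrogen, and O7 carries nothing further.

What must happen? Two bonds form: C9-C6 is one new bond, and C4-O7 is the other new bond. The reacting atoms form a ring of six atoms. In the drawn product, C9-C8 drops to a single bond, C2-C4 drops to a single bond, C6-O7 drops to a single bond and C8-C2 rises to a double bond.

Now, what differs? Only the group on C9. The aldehyde stays the same in all four members, and so does the rest of the diene. Here are the other three dienes: `[CH2:4]=[CH:2]/[CH:8]=[CH:9]/COC` for the methoxymethyl member, `[CH2:4]=[CH:2]/[CH:8]=[CH:9]/F` for the fluoro member and `[CH2:4]=[CH:2]/[CH:8]=[CH:9]/C(C)=O` for the acetyl member. Sort them by the atom bonded to C9. In the methylthio and fluoro members, that atom is a heteroatom, sulfur in one and fluorine in the other. In the methoxymethyl and acetyl members, it is a carbon. The methoxymethyl group puts a methylene carbon there, with the ether oxygen bonded to that carbon. The acetyl group puts a carbonyl carbon there, which gives a second carbon-oxygen double bond attached directly to the diene.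

What would you guess from the drawings alone? The forecaster reasoned that a group pushing electron density into the diene would lower the barrier against an electron-poor aldehyde, and that a group pulling density out would raise it. It expected that the methylthio member would have the lowest barrier, because sulfur's lone pair should conjugate with the diene. The forecaster thought that the methoxymethyl group would help only weakly and would come second, since it should neither conjugate nor withdraw. The forecaster judged that the inductive pull of fluorine would outweigh its weak lone-pair donation and that the fluoro member would come third. The acetyl group should drain the diene, and the forecaster reasoned that this mismatch with the aldehyde would give the acetyl member the highest barrier.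

How high are the barriers, then? Unless something else is named, an energy here is an electronic energy at ωB97M-V/def2-TZVP on geometries from B3LYP-D3(BJ)/def2-SVP in the gas phase and a barrier is counted from the separated molecules. The blind forecast that the barriers would rise in the order the methylthio member, the methoxymethyl member, the fluoro member and the acetyl member does not hold: in rising order of the barrier in electronic energy above the separated molecules at ωB97M-V/def2-TZVP//B3LYP-D3(BJ)/def2-SVP in the gas phase: the acetyl member, 25.1 kcal/mol; the methoxymethyl member, 26.5 kcal/mol, and the fluoro member, 27.4 kcal/mol, and the methylthio member, 27.5 kcal/mol, about the same. Across the four members the calculation gives a range of 2.4 kcal/mol between the lowest and the highest value of the barrier in electronic energy above the separated molecules at ωB97M-V/def2-TZVP//B3LYP-D3(BJ)/def2-SVP in the gas phase in the series.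

Which other quantity changes from member to member? Try the reaction energy. In rising order of the reaction energy in electronic energy between the separate, relaxed molecules of the two sides at ωB97M-V/def2-TZVP//B3LYP-D3(BJ)/def2-SVP in the gas phase: the fluoro member, -27.1 kcal/mol, and the methoxymethyl member, -26.4 kcal/mol, and the methylthio member, -26.2 kcal/mol, about the same; the acetyl member, -24.1 kcal/mol.

Now turn to the saddle point itself and ask how far the new bonds have come. By bond order is meant the Wiberg bond order in the IAO basis, at B3LYP-D3(BJ)/def2-SVP. The transition state is central in all four members. Take the acetyl member, with its carbonyl group on C9: C9-C6 has made 43% of its change in bond order at the transition state of the acetyl member, and C4-O7 has made 44% of its change in bond order. C4-O7 and C9-C6 are about equally far along at the transition state of the acetyl member. And the fluoro member? There C9-C6 has made 46% of its change in bond order at the transition state of the fluoro member, and C4-O7 has made 37% of its change in bond order. Two members remain: the two forming bonds have made 44% of their change in bond order on average at the transition state of the methylthio member, and the two forming bonds have made 43% of their change in bond order on average at the transition state of the methoxymethyl member. How evenly do the bonds change across all four? In rising order of the synchronicity at the transition state: the fluoro member, 0.89, and the methoxymethyl member, 0.90, about the same; the methylthio member, 0.96, and the acetyl member, 0.98, about the same.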